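All four paths start from the same two molecules, the diene `Br[C:7]([CH:3]=[CH2:1])=[CH2:2]` and the dienophile `CC/[CH:6]=[N:9]/C`. Bromine stands on C7, the ethyl group on C6 and a methyl group on N9. In each path two bonds form, joining C6 and N9 of the dienophile to C1 and C2, the two outer carbons of the diene, and the reacting atoms form a ring of six atoms at the transition state. In every path C6-N9 drops to a single bond, C7-C3 rises to a double bond, and C2-C7 and C3-C1 each drop to a single bond.

The fork lies in which diene carbon meets which atom of the dienophile. On the meta paths C2-C6 and C1-N9 form: `Br[C:7]([CH:3]=[CH2:1])=[CH2:2].CC/[CH:6]=[N:9]/C>>CC[C@H:6]1[CH2:2][C:7](Br)=[CH:3][CH2:1][N:9]1C`. On the para paths C1-C6 and C2-N9 form: `Br[C:7]([CH:3]=[CH2:1])=[CH2:2].CC/[CH:6]=[N:9]/C>>CC[C@H:6]1[CH2:1][CH:3]=[C:7](Br)[CH2:2][N:9]1C`. In the meta ring C2 links the bromine-bearing C7 to C6; in the para ring C2 links C7 to N9. Each orientation comes in an endo and an exo form, and the reference group for these names is the ethyl group. The endo meta path ends in `CC[C@H]1CC(Br)=CCN1C`, the exo meta path in `CC[C@@H]1CC(Br)=CCN1C`, and the two para paths in `CC[C@H]1CC=C(Br)CN1C`. The meta products are drawn as mirror images, but the hand is arbitrary: each path gives both enantiomers of its product.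

The bond orders are of Wiberg's kind, in the IAO basis and the charges are IAO charges, at B3LYP-D3(BJ)/def2-SVP. Three questions are open. How far has each new bond come at each transition state? How high is each barrier? And what in the transition states goes with those barriers?

Take the endo meta path. There, C2-C6 has covered 36% of the way to its product bond order at the transition state of the endo meta path, and C1-N9 has covered 44% of the way to its product bond order. In this structure, the transition state of the endo meta path is early. Now the exo meta path, with the same pair of new bonds: C2-C6 has covered 25% of the way to its product bond order at the transition state of the exo meta path, and C1-N9 has covered 48% of the way to its product bond order. Here at the transition state of the exo meta path, C1-N9 is further along than C2-C6, and the transition state of the exo meta path is early.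

The para paths pair the atoms the other way. For the exo form, C1-C6 has covered 23% of the way to its product bond order at the transition state of the exo para path, and C2-N9 has covered 50% of the way to its product bond order. Put directly, at the transition state of the exo para path, C1-C6 is less advanced than C2-N9, and the transition state of the exo para path is early. For the endo form, C1-C6 has covered 36% of the way to its product bond order at the transition state of the endo para path, and C2-N9 has covered 45% of the way to its product bond order. The calculation places this structure as well: the transition state of the endo para path is central.

How high are the four barriers? The level is ωB97M-V/def2-TZVP//B3LYP-D3(BJ)/def2-SVP in the gas phase, the energies are given in electronic energy and a barrier is counted from the separated molecules, unless something else is named. The four transition states line up, in rising order of the barrier in electronic energy above the separated molecules at ωB97M-V/def2-TZVP//B3LYP-D3(BJ)/def2-SVP in the gas phase: the exo meta path, 22.7 kcal/mol, and the exo para path, 23.5 kcal/mol, about the same; the endo meta path, 25.3 kcal/mol; the endo para path, 26.6 kcal/mol. For the two exo paths, the barrier in electronic energy above the separated molecules at ωB97M-V/def2-TZVP//B3LYP-D3(BJ)/def2-SVP in the gas phase of the exo meta path and that of the exo para path lie 0.8 kcal/mol apart, which counts as about the same. On this pair, the exo meta path and the exo para path lie too close to name a winner. Within the meta pair, the barrier in electronic energy above the separated molecules at ωB97M-V/def2-TZVP//B3LYP-D3(BJ)/def2-SVP in the gas phase of the exo meta path lies 2.6 kcal/mol below that of the endo meta path. Across both differences of name, the barrier in electronic energy above the separated molecules at ωB97M-V/def2-TZVP//B3LYP-D3(BJ)/def2-SVP in the gas phase of the exo meta path lies 3.9 kcal/mol below that of the endo para path. Past each transition state lies the product, and the reaction energies run, in rising order of the reaction energy in electronic energy between the separate, relaxed molecules of the two sides at ωB97M-V/def2-TZVP//B3LYP-D3(BJ)/def2-SVP in the gas phase: the endo para path, -34.1 kcal/mol, and the exo para path, -34.1 kcal/mol, and the endo meta path, -34.0 kcal/mol, and the exo meta path, -34.0 kcal/mol, about the same.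

What remains is the distribution of charge over the atoms of the new bonds. For the three carbon atoms among them, the calculation has -0.33 e on C2 at the transition state of the endo meta path, -0.18 e on C1 and 0.04 e on C6. Beside these stand -0.35 e on C2 at the transition state of the exo meta path, -0.16 e on C1 and 0.01 e on C6. The para paths show -0.33 e on C1 at the transition state of the exo para path, -0.17 e on C2 and 0.01 e on C6. Their endo partner shows -0.31 e on C1 at the transition state of the endo para path, -0.19 e on C2 and 0.03 e on C6.

The fourth atom is the nitrogen of the dienophile, where the values run, in rising order of the charge on N9 at the transition state: the endo meta path, -0.25 e, and the endo para path, -0.25 e, about the same; the exo meta path, -0.20 e, and the exo para path, -0.19 e, about the same. Does the charge on N9 go along with the barrier here?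

Among the four paths, in every pair that differs in both, the lower barrier in electronic energy above the separated molecules at ωB97M-V/def2-TZVP//B3LYP-D3(BJ)/def2-SVP in the gas phase goes with the less negative charge on N9 at the transition state; in one further pair the barrier differs though that charge does not.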